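The bonds to be made and broken are read off `C/[N:7]=[CH:1]/[O:2][CH2:3]CO>>C[N:7]([CH:1]=[O:2])[CH2:3]CO`: N7-C3 is made and O2-C3 is broken. Sorted by what happens to the bonds, this step stands with steps that start from one molecule, from two public data sets, recomputed alike, in which likewise a carbon-nitrogen bond forms, a carbon-oxygen bond breaks, a carbon-oxygen single bond becomes a double bond and a carbon-nitrogen double bond becomes a single bond. The sorting looks at the changing bonds and at which of them share an atom, at nothing beyond in the molecule; the members hold up to 9 non-hydrogen atoms.

The reactant `C/[N:7]=[CH:1]/[O:2][CH2:3]CO` is an open-chain imidate ester. Its carbon C1 carries one hydrogen, a double bond to N7 and a single bond to O2. N7 bears a methyl group as its other substituent. O2 joins C1 to C3, the methylene end of a hydroxyethyl group whose second carbon holds the hydroxyl group. This hydroxyethyl group is what changes its place: it is attached through C3 to O2 on the reactant side and through C3 to N7 on the product side, and these two heteroatoms both stand on C1. C1-O2 rises to a double bond and N7-C1 drops to a single bond. At the saddle point N7, C1, O2 and C3 form a ring of four atoms. The product `C[N:7]([CH:1]=[O:2])[CH2:3]CO` is a formamide: N7 now bears three carbon substituents, namely the methyl group, C1 and C3, and C1 is a formyl carbon with O2 as its carbonyl oxygen.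

Geometries from B3LYP-D3(BJ)/def2-SVP; on them electronic energies in the gas phase, barriers from the minimum at the reactant end of the path. The barrier of this step: 61.1 kcal/mol at M06-2X/def2-TZVP; 56.8 kcal/mol at ωB97M-V/def2-TZVP; the move, -4.3 kcal/mol. In its class, 50 steps computed alike, the same change comes to -2.9 kcal/mol in the median and to between -4.6 kcal/mol and -2.2 kcal/mol in eight of ten: this step lies inside that span. The barrier at ωB97M-V/def2-TZVP of a next step computed alike is estimated by its barrier at M06-2X/def2-TZVP with the class's median added, give or take 1.7 kcal/mol: the sum lay that near in eight of ten or more of the steps counted. Taken as it is, this step's barrier at M06-2X/def2-TZVP misses the one at ωB97M-V/def2-TZVP by 4.3 kcal/mol; once the median is added the distance is 1.4 kcal/mol (the sum: 58.2 kcal/mol): within the allowance. This step is one of the 50 steps counted.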